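All right, here is the step on the board: `Br/[C:7](=[CH:8]\COC[CH:2]=[CH2:3])[CH:4]=[CH2:6]>>Br[C:7]1=[CH:4][CH2:6][CH2:3][C@@H:2]2COC[C@@H:8]21`. Bromine sits on C7, and C7 carries a double bond to C8 and a single bond to C4, which is itself double-bonded to the methylene end C6. From C8 an ether chain of carbon, oxygen and carbon runs across to C2, and C2 is double-bonded to the methylene end C3. As drawn, from left to right, this step is an intramolecular Diels-Alder reaction. We mark C8-C2 and C6-C3 as the two new bonds. C7-C4 rises to a double bond, while C8-C7, C4-C6 and C2-C3 each drop to a single bond. The product holds a six-membered carbon ring with bromine on its double bond, fused to a five-membered ring that contains the oxygen. We take the cis saddle point.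

The forecaster reasoned that the reactant would sit mostly s-trans and would have to pay for the s-cis form. It reasoned that folding the ether chain into the loop would cost energy too. The forecaster thought the short tether would distort the forming ring and raise the barrier. It judged that the bromine would be a mild perturbation on otherwise unactivated partners. For the reaction energy, the forecaster reasoned that turning two pi bonds into two sigma bonds would release a great deal of energy. It expected the new five-membered ring to trim that value a little.

Time to put numbers on the board. Here the level is ωB97M-V/def2-TZVP//B3LYP-D3(BJ)/def2-SVP in the gas phase, energies are told in electronic energy and a barrier is measured from the reactant at its lowest located minimum, save where something else is named. The calculation gives a 26.6 kcal/mol barrier above the reactant at its lowest located minimum, in electronic energy at ωB97M-V/def2-TZVP//B3LYP-D3(BJ)/def2-SVP in the gas phase. The blind forecast of 26.0 kcal/mol for the barrier in electronic energy above the reactant at its lowest located minimum at ωB97M-V/def2-TZVP//B3LYP-D3(BJ)/def2-SVP in the gas phase came out 0.6 kcal/mol too low, which counts as a hit.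

Now we go through the kinds of energy at that same saddle point. Zero-point energy brings us to a 27.2 kcal/mol barrier above the reactant at its lowest located minimum, in electronic energy with zero-point energy at ωB97M-V/def2-TZVP//B3LYP-D3(BJ)/def2-SVP in the gas phase. On the geometry's own level, the barrier, counted from the reactant at its lowest located minimum, moves by 0.6 kcal/mol when electronic energy with zero-point energy takes the place of electronic energy at B3LYP-D3(BJ)/def2-SVP in the gas phase: the two values count as about the same. Enthalpy comes next, with a 26.0 kcal/mol barrier above the reactant at its lowest located minimum, in enthalpy at ωB97M-V/def2-TZVP//B3LYP-D3(BJ)/def2-SVP in the gas phase. Free energy then gives a 29.8 kcal/mol barrier above the reactant at its lowest located minimum, in free energy (harmonic, 1 atm) at ωB97M-V/def2-TZVP//B3LYP-D3(BJ)/def2-SVP in the gas phase, and the barrier, counted from the reactant at its lowest located minimum, rises by 3.2 kcal/mol when free energy (harmonic, 1 atm) takes the place of electronic energy at B3LYP-D3(BJ)/def2-SVP in the gas phase.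

The treatment of low modes after Grimme gives each vibration an entropy between that of a harmonic oscillator and that of a free rotor, closer to the rotor the softer the vibration, while zero-point energy and enthalpy stay harmonic. With that treatment we write a 28.9 kcal/mol barrier above the reactant at its lowest located minimum, in free energy (low modes after Grimme, 1 atm) at ωB97M-V/def2-TZVP//B3LYP-D3(BJ)/def2-SVP in the gas phase. The other standard state leaves us with a 29.8 kcal/mol barrier above the reactant at its lowest located minimum, in free energy (harmonic, 1 M) at ωB97M-V/def2-TZVP//B3LYP-D3(BJ)/def2-SVP in the gas phase and a 28.9 kcal/mol barrier above the reactant at its lowest located minimum, in free energy (low modes after Grimme, 1 M) at ωB97M-V/def2-TZVP//B3LYP-D3(BJ)/def2-SVP in the gas phase.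

Now we keep the geometries and change the level. One set of structures, the saddle point and the minima on both sides as optimised at B3LYP-D3(BJ)/def2-SVP, gives a barrier in electronic energy above the reactant at its lowest located minimum in the gas phase of 21.8 kcal/mol at B3LYP-D3(BJ)/def2-SVP, 26.2 kcal/mol at M06-2X/def2-TZVP, 19.5 kcal/mol at PBE0-D3(BJ)/def2-SVP, 20.9 kcal/mol at PBE0-D3(BJ)/def2-TZVP and 26.6 kcal/mol at ωB97M-V/def2-TZVP. We take the shifts one at a time. With B3LYP-D3(BJ)/def2-SVP as the reference, M06-2X/def2-TZVP//B3LYP-D3(BJ)/def2-SVP gives a barrier, counted from the reactant at its lowest located minimum, that is 4.4 kcal/mol higher, in electronic energy in the gas phase. Next, with B3LYP-D3(BJ)/def2-SVP as the reference, PBE0-D3(BJ)/def2-SVP//B3LYP-D3(BJ)/def2-SVP gives a barrier, counted from the reactant at its lowest located minimum, that is 2.3 kcal/mol lower, in electronic energy in the gas phase. Finally, with B3LYP-D3(BJ)/def2-SVP as the reference, PBE0-D3(BJ)/def2-TZVP//B3LYP-D3(BJ)/def2-SVP moves the barrier, counted from the reactant at its lowest located minimum, by no more than 0.9 kcal/mol, in electronic energy in the gas phase: the two values count as about the same.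

That leaves the far side of the path. The geometry's own level finds a reaction energy of -41.8 kcal/mol between the minima at the two ends of the path, in electronic energy at B3LYP-D3(BJ)/def2-SVP in the gas phase. The path ends with a reaction energy of -44.6 kcal/mol between the minima at the two ends of the path, in electronic energy at ωB97M-V/def2-TZVP//B3LYP-D3(BJ)/def2-SVP in the gas phase. The two separate species show a reaction energy of -42.1 kcal/mol between the reactant and the product, each at its lowest located minimum, in electronic energy at ωB97M-V/def2-TZVP//B3LYP-D3(BJ)/def2-SVP in the gas phase. The blind forecast of -34.0 kcal/mol for the reaction energy in electronic energy between the reactant and the product, each at its lowest located minimum at ωB97M-V/def2-TZVP//B3LYP-D3(BJ)/def2-SVP in the gas phase came out 8.1 kcal/mol too high.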